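`N#Cc1ccc([C:4]2=[CH:8][CH2:9][S:3](=O)(=O)[CH2:7]2)cc1`

The bonds to track are C9-S3, C7-S3, C9-C8, C4-C7 and C8-C4, all in this reaction: `N#Cc1ccc([C:4]2=[CH:8][CH2:9][S:3](=O)(=O)[CH2:7]2)cc1>>N#Cc1ccc([C:4]([CH:8]=[CH2:9])=[CH2:7])cc1.O=[S:3]=O`. As drawn, from left to right, this step is a cheletropic loss of sulfur dioxide from a 3-sulfolene to a diene.

Reactant first, plain form: `N#Cc1ccc(C2=CCS(=O)(=O)C2)cc1`. One neutral molecule, two rings: a benzene ring and a five-membered ring of four carbons and one sulfur. Walking round the five-membered ring from the substituted carbon gives C4, then C8, C9, S3, C7, and back to C4. The one double bond of that ring, as drawn, is C4-C8. C4 bears the aryl group and no hydrogen. C8 bears one hydrogen. C7 and C9 are both methylene carbons, each with two hydrogens, and each is bonded to S3. S3 carries two oxygens, each drawn with a double bond, and it has no hydrogen and no formal charge. The aryl group is a benzene ring with a cyano group para to C4; nothing in it appears among the changing bonds, and the same goes for the two sulfur-oxygen bonds. The substituent makes the two sides of the ring different: C7 is attached to the carbon with the aryl group, C9 to the carbon with the hydrogen.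

Now the changes. C9-S3 breaks, and C7-S3 breaks in the same step. No new bond forms between atoms that were apart: C7, C4, C8 and C9 are connected in that order on both sides of the arrow. What is new in the diene `[CH2:9]=[CH:8][C:4](=[CH2:7])c1ccc(C#N)cc1`: C4-C7 rises to a double bond, C9-C8 rises to a double bond, and C8-C4 drops to a single bond. The five-membered ring is gone, C7 and C9 are now terminal methylene ends, and C4 keeps the aryl group. S3 departs with its two oxygens as `O=S=O`.

Both barriers count from the reactant at its lowest located minimum, at B3LYP-D3(BJ)/def2-SVP, with geometries and harmonic frequencies of that level, as an ideal gas at 298.15 K and 1 atm; in this class one molecule passes through the saddle point. From electronic to Gibbs free energy a barrier adds three changes: zero-point energy, thermal enthalpy, and entropy times minus the temperature. This reaction's barrier: 19.6 kcal/mol in electronic energy, 17.3 kcal/mol in free energy; the correction is -2.3 kcal/mol. By itself the entropy term is -0.7 kcal/mol: on one molecule's way to the saddle point, translation and nearly all rotation stay as they were. In the 488 reactions counted for this class the median correction is -2.6 kcal/mol, four in five from -3.3 kcal/mol to -1.8 kcal/mol; here it lies inside that range. Among these reactions a correction of -2.6 kcal/mol brought the electronic barrier to the one in free energy, within a margin of 0.8 kcal/mol, in at least four cases in five. Here: 19.6 kcal/mol less 2.6 kcal/mol leaves 17.0 kcal/mol, against 17.3 kcal/mol computed: 0.3 kcal/mol apart, inside the margin. B3LYP-D3(BJ)/def2-SVP puts this step's electronic barrier too low: on the same geometries ωB97M-V/def2-TZVP gives 33.6 kcal/mol.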